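Here is today's case on the board: `COC/[CH:9]=[CH:7]/[CH:5]=[CH:4]\[CH:2]=[C:1]=O>>COC[C@H:9]1[CH:7]=[CH:5][CH:4]=[CH:2][C:1]1=O`. Which groups sit on the reacting atoms? Walk along the chain from the oxygen. C1 carries that oxygen by a double bond and has a second double bond to C2, so C1, C2 and the oxygen make up a ketene. C2, C4, C5 and C7 each carry one hydrogen and nothing beyond the chain. C9, at the other end, carries one hydrogen and a methoxymethyl group, so the chain's one substituent stands right on a reacting carbon, with its ether oxygen two bonds from C9.

And the double bonds? Three carbon-carbon double bonds are drawn: C1-C2, C4-C5 and C7-C9. Single bonds, C2-C4 and C5-C7, stand between them. C4-C5 is drawn cis and C7-C9 trans.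

What has to happen to reach `COC[C@H:9]1[CH:7]=[CH:5][CH:4]=[CH:2][C:1]1=O`? Its ring has six atoms as drawn, and C9 is joined to C1 there. So C1-C9 forms and closes the ring, and no bond breaks. C1-C2 drops to a single bond, C4-C5 drops to a single bond and C7-C9 drops to a single bond. C2-C4 rises to a double bond and C5-C7 rises to a double bond. Do any hydrogens shift? None do: C2, C4, C5, C7 and C9 keep theirs, and C1 has none on either side. What does C1 hold in the product? It holds C2, C9 and the oxygen, so the ketene has become a ketone. C9 now holds four different groups, namely hydrogen, the methoxymethyl group, C1 and C7, and the product is drawn with one configuration at that carbon.

Energies are electronic, at B3LYP-D3(BJ)/def2-SVP; the barrier is counted from the minimum at the reactant end of the path; each number in a solvent rests on single points at the gas-phase geometries and is set against the gas phase; 0.5 kcal/mol or less counts as about the same. The bond to watch is C1-C9, the one that closes the ring. For this closure the calculation finds a barrier of 5.1 kcal/mol in the gas phase. For acetonitrile, the conductor-like model raises the barrier by 0.1 kcal/mol; SMD leaves it unchanged to the tenth of a kcal/mol: both count as about the same as in the gas phase. For toluene, the conductor-like model leaves the barrier unchanged to the tenth of a kcal/mol; SMD leaves it unchanged to the tenth of a kcal/mol: both count as about the same as in the gas phase. In the conductor-like model the barrier comes out about the same in acetonitrile and in toluene: 0.1 kcal/mol apart. By charge is meant the IAO charge. The labelled atoms are the chain carbons C1, C2, C4, C5, C7 and C9, and the bonds that change at them are C1-C9, which forms, and C1-C2, C2-C4, C4-C5, C5-C7 and C7-C9, which change their order. The labelled atoms bear 0.14 e less charge, whatever its sign, at the transition state than at the reactant end of the path. In every 100 steps computed alike whose labelled atoms bear over 0.10 e less charge, signs aside, at the transition state, acetonitrile in the conductor-like model lowers the barrier in 31, raises it in 34 and leaves it about the same in 35: this step belongs to the 35 with about the same barrier; in SMD acetonitrile leaves this step's barrier about the same.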